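What changes in this step, bond by bond, and how high is its barrier?

Start with the drawing, which holds all we need for the moment: `CCC(=O)c1ccc[c:5]([N+:1]#[C-:4])c1>>CCC(=O)c1ccc[c:5]([C:4]#[N:1])c1`. As drawn, from left to right, this step is a rearrangement of an isocyanide to a nitrile.

Look first at what stands around the atoms that react. On the left, C5 is a carbon of a benzene ring, and the two ring carbons next to it each bear a hydrogen. The third bond of C5 goes to N1. N1 has a formal positive charge and is tied to C4 by a triple bond. C4 has a formal negative charge and no further neighbour, which makes it the end of the group.

The molecule has one other substituent. A single ring carbon bearing a hydrogen separates C5 from the ring carbon that carries a propanoyl group, whose carbonyl carbon is joined to the ring on one side and to an ethyl group on the other. The drawing leaves that group untouched, along with the six-membered ring itself.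

Now compare the two sides of the arrow. Two bonds are involved, both at C5: C5-N1 breaks and C5-C4 forms. No atom enters or leaves, and no hydrogen changes its place. N1 and C4 stay joined by a triple bond on both sides of the arrow.

What is new in the product is the attachment: C5 now bears C4, N1 is the terminal atom, and neither carries a formal charge.

Electronic energies in the gas phase, barriers from the reactant at its lowest located minimum; both levels on geometries from B3LYP-D3(BJ)/def2-SVP. Between B3LYP-D3(BJ)/def2-SVP and B3LYP-D3(BJ)/def2-TZVP this step's barrier moves by -2.8 kcal/mol: from 42.1 kcal/mol to 39.3 kcal/mol. Its class, 192 steps computed alike, has a median of -2.8 kcal/mol for that change, with eight of ten from -3.4 kcal/mol to -2.5 kcal/mol: this step lies inside that span. Add the class's median to a barrier at B3LYP-D3(BJ)/def2-SVP: in eight of ten or more of these steps the sum lay within 0.6 kcal/mol of the barrier at B3LYP-D3(BJ)/def2-TZVP; on a next step of the class allow for as much. For this step too the sum came within the allowance: 39.3 kcal/mol, 0.0 kcal/mol from its barrier at B3LYP-D3(BJ)/def2-TZVP.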